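`O=[c:9]1[o:4][c:2](-c2cccc(-c3cccc(Cl)c3)c2)[n:5][s:6]1`

The ring as drawn has five atoms: C9, O4, C2, N5 and S6. C9 carries the exocyclic carbonyl oxygen and is bonded to O4 and to S6. C2 carries an aryl ring, which in turn bears a second, chlorine-substituted aryl ring, and C2 is bonded to O4 and to N5. N5 is joined to S6, which closes the ring.

Drawn in full, with labels on the reacting atoms, the step is `O=[c:9]1[o:4][c:2](-c2cccc(-c3cccc(Cl)c3)c2)[n:5][s:6]1>>O=[C:9]=[O:4].Clc1cccc(-c2cccc([C:2]#[N+:5][S-:6])c2)c1`.

As drawn, from left to right, this step is a loss of carbon dioxide from a 1,3,4-oxathiazol-2-one to a nitrile sulfide.

Two bonds break in the drawing, C2-O4 and S6-C9, so C9 leaves with both oxygens, and C2, N5 and S6 stay bonded in a chain.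

What should happen on the way there? The forecaster expected the path to run in one stage, as a single motion with no intermediate. It reasoned that S6-C9 was a long, weak bond between a large sulfur and a carbonyl carbon already pulled on by two oxygens. That bond should stretch first. The forecaster thought C2-O4 was shorter and stronger, and that its rupture would lag. The forecaster expected a mildly uphill energy change, so it reasoned that the transition state would sit centrally. It guessed a figure for the barrier as well.

The calculation comes next. Barriers are counted from the minimum at the reactant end of the path; unless something else is named they are given in electronic energy, in the gas phase, at B3LYP-D3(BJ)/def2-SVP. The bond orders are of Wiberg's kind, in the IAO basis and the charges are IAO charges.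

Now the shape of the path. The blind forecast that the path would run in one stage holds: the path runs in one stage.

Take the two breaking bonds, C2-O4 and S6-C9: 27% into the stretch of the path in which the bonds change, the electronic energy at B3LYP-D3(BJ)/def2-SVP in the gas phase stands at 26.4 kcal/mol above the minimum at the reactant end of the path; C2-O4 is 1.79 Å long (bond order 0.61), S6-C9 is 2.01 Å long (0.77).

Where does the transition state lie? The transition state lies at 48% of the stretch of the path in which the bonds change. The blind forecast that the transition state would be central does not hold: judged by how far the bond changes have come, the transition state is late.

How high does the path go? The transition state carries a barrier in electronic energy above the minimum at the reactant end of the path at B3LYP-D3(BJ)/def2-SVP in the gas phase that comes to 33.8 kcal/mol. Beside it stands a barrier in electronic energy above the minimum at the reactant end of the path at ωB97M-V/def2-TZVP//B3LYP-D3(BJ)/def2-SVP in the gas phase that comes to 41.4 kcal/mol. The blind forecast of 33.0 kcal/mol for the barrier in electronic energy above the minimum at the reactant end of the path at B3LYP-D3(BJ)/def2-SVP in the gas phase came out 0.8 kcal/mol too low, which counts as a hit.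

Do the two bonds change together or one after the other? The blind forecast that S6-C9 would change before C2-O4 along the path does not hold: along the path S6-C9 lags behind C2-O4. C2-O4 is further along than S6-C9 at the transition state. C2-O4 reaches half of its change at 32% of the stretch of the path in which the bonds change, and S6-C9 reaches half of its change at 48% of that stretch.

Look once more at C2-O4 and S6-C9: 49% into the stretch of the path in which the bonds change, the electronic energy at B3LYP-D3(BJ)/def2-SVP in the gas phase stands at 33.8 kcal/mol above the minimum at the reactant end of the path; C2-O4 is 2.06 Å long (bond order 0.25), S6-C9 is 2.20 Å long (0.51). The point at 49% of that stretch is not the path's end: its energy stands 25.4 kcal/mol above the minimum at the product end of the path. The calculation gives an 8.4 kcal/mol reaction energy in electronic energy between the minima at the two ends of the path at B3LYP-D3(BJ)/def2-SVP in the gas phase. On the same geometries the more reliable ωB97M-V/def2-TZVP gives this step a reaction energy of +17.5 kcal/mol.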